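The bonds to make and break can be read straight from the reaction as drawn: `O=C(C(F)(F)F)[C:6]#[N+:8][S-:1].COC[C:2](c1ncco1)=[O:5]>>COC[C@:2]1(c2ncco2)[C:6](C(=O)C(F)(F)F)=[N:8][S:1][O:5]1`. Two bonds form, C6-C2 and S1-O5. Nothing in the drawing comes apart outright. C2-O5 drops to a single bond. C6-N8 is drawn triple on the left and double on the right. On the left, C6 carries the trifluoroacetyl group and is the carbon end of the chain C6, N8, S1, with a formal plus charge on N8 and a formal minus charge on S1. C2 is the carbonyl carbon of the ketone, bearing a methoxymethyl group and an oxazole ring, and O5 is its oxygen. On the right, C2, C6, N8, S1 and O5 make one five-membered ring, with the trifluoroacetyl group still on C6. As drawn, from left to right, this step is a 1,3-dipolar cycloaddition of a nitrile sulfide to a carbonyl group. This way round is one of two ways in which these two partners could add; calculation alone does not settle which way such partners take in an experiment.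

What a chemist wants from a calculation on this addition is the height of the barrier, and a barrier always belongs to some level. The saddle point and the minima on both sides were optimised at B3LYP-D3(BJ)/def2-SVP, and every other level here is a single point on those structures. How much does the barrier change when the energy on those structures is taken at another level? Which way does it go each time, and what height does each level give?

To keep the bookkeeping straight, what follows is electronic energy at B3LYP-D3(BJ)/def2-SVP in the gas phase, with each barrier counted from the separated molecules, wherever nothing else is named.

Start with the dispersion term: at B3LYP-D3(BJ)/def2-SVP, in electronic energy, the D3(BJ) dispersion term lowers the barrier, counted from the separated molecules, by 11.8 kcal/mol. Next comes the same basis set with another functional: from B3LYP-D3(BJ)/def2-SVP to PBE0-D3(BJ)/def2-SVP//B3LYP-D3(BJ)/def2-SVP the barrier, counted from the separated molecules, falls by 1.3 kcal/mol; both barriers are in electronic energy in the gas phase. The remaining three levels change the basis set as well. With the first of them, from B3LYP-D3(BJ)/def2-SVP to M06-2X/6-311+G(d,p)//B3LYP-D3(BJ)/def2-SVP the barrier, counted from the separated molecules, rises by 3.7 kcal/mol; both barriers are in electronic energy in the gas phase. Then, from B3LYP-D3(BJ)/def2-SVP to ωB97X-D/def2-TZVP//B3LYP-D3(BJ)/def2-SVP the barrier, counted from the separated molecules, rises by 7.9 kcal/mol; both barriers are in electronic energy in the gas phase. Finally, from B3LYP-D3(BJ)/def2-SVP to ωB97M-V/def2-TZVP//B3LYP-D3(BJ)/def2-SVP the barrier, counted from the separated molecules, rises by 2.2 kcal/mol; both barriers are in electronic energy in the gas phase.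

Now the heights themselves, in the same order. The geometry's own level gives a barrier of 8.4 kcal/mol above the separated molecules, in electronic energy at B3LYP-D3(BJ)/def2-SVP in the gas phase. With the dispersion term left out, the calculation has a barrier of 20.2 kcal/mol above the separated molecules, in electronic energy at B3LYP/def2-SVP//B3LYP-D3(BJ)/def2-SVP in the gas phase. The other functional on the same basis set brings a barrier of 7.1 kcal/mol above the separated molecules, in electronic energy at PBE0-D3(BJ)/def2-SVP//B3LYP-D3(BJ)/def2-SVP in the gas phase. Next stands a barrier of 12.1 kcal/mol above the separated molecules, in electronic energy at M06-2X/6-311+G(d,p)//B3LYP-D3(BJ)/def2-SVP in the gas phase. After it comes a barrier of 16.3 kcal/mol above the separated molecules, in electronic energy at ωB97X-D/def2-TZVP//B3LYP-D3(BJ)/def2-SVP in the gas phase. The list closes with a barrier of 10.6 kcal/mol above the separated molecules, in electronic energy at ωB97M-V/def2-TZVP//B3LYP-D3(BJ)/def2-SVP in the gas phase.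

That leaves the other end of the path, the finished ring set against the two starting molecules, taken through the levels in the same order. The geometry's own level gives a -20.6 kcal/mol reaction energy between the separate, relaxed molecules of the two sides, in electronic energy at B3LYP-D3(BJ)/def2-SVP in the gas phase. With the dispersion term left out, the figure is a -11.0 kcal/mol reaction energy between the separate, relaxed molecules of the two sides, in electronic energy at B3LYP/def2-SVP//B3LYP-D3(BJ)/def2-SVP in the gas phase. The other functional on the same basis set brings a -27.5 kcal/mol reaction energy between the separate, relaxed molecules of the two sides, in electronic energy at PBE0-D3(BJ)/def2-SVP//B3LYP-D3(BJ)/def2-SVP in the gas phase. Next stands a -25.6 kcal/mol reaction energy between the separate, relaxed molecules of the two sides, in electronic energy at M06-2X/6-311+G(d,p)//B3LYP-D3(BJ)/def2-SVP in the gas phase. After it comes a -26.9 kcal/mol reaction energy between the separate, relaxed molecules of the two sides, in electronic energy at ωB97X-D/def2-TZVP//B3LYP-D3(BJ)/def2-SVP in the gas phase. The last of the six is a -34.5 kcal/mol reaction energy between the separate, relaxed molecules of the two sides, in electronic energy at ωB97M-V/def2-TZVP//B3LYP-D3(BJ)/def2-SVP in the gas phase.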